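A: Start with the ether as drawn, `CC(C)(C)/[CH:5]=[CH:9]/[CH2:8][O:7][C:4](C)=[CH2:2]`. O7 links the methylene C8 to C4. C4 bears a methyl group and is doubly bonded to the terminal methylene C2. On the other side C8 is joined to C9, and C9 is doubly bonded to C5, which carries the tert-butyl group across a trans double bond.

B: Which bonds have to change?

A: C2-C5 forms and O7-C8 breaks. C4-O7 rises to a double bond and C8-C9 rises to a double bond. C2-C4 drops to a single bond and C9-C5 drops to a single bond. The whole step reads `CC(C)(C)/[CH:5]=[CH:9]/[CH2:8][O:7][C:4](C)=[CH2:2]>>CC(C)(C)[C@@H:5]([CH2:2][C:4](C)=[O:7])[CH:9]=[CH2:8]`.

B: The reacting atoms C2, C4, O7, C8, C9 and C5 make a ring of six atoms at the transition state. Where is the fork, if the bonds are the same?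

A: In the shape of that ring. One path goes by the name chair and ends at `[CH2:8]=[CH:9][C@H:5]([CH2:2][C:4](C)=[O:7])C(C)(C)C`. The other goes by the name boat and ends at `[CH2:8]=[CH:9][C@@H:5]([CH2:2][C:4](C)=[O:7])C(C)(C)C`. The two products as drawn are mirror images, but the configuration shown at C5 is arbitrary, since each path gives both enantiomers from this achiral ether.

B: What would one say from the structures alone?

A: The forecaster reasoned that a ring of six reacting atoms should intrinsically prefer a staggered chair to an eclipsed boat. The forecaster thought that the methyl group on C4 would not discriminate between the two shapes. The forecaster argued that the tert-butyl group on C5 would add a further penalty to the boat, and it reasoned that this extra term should stay small. The forecaster expected that the chair path would have the lower barrier, with a gap that should somewhat exceed the intrinsic preference.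

B: Then fix the convention before any energy.

A: Here energies are given in electronic energy at ωB97M-V/def2-TZVP//B3LYP-D3(BJ)/def2-SVP in the gas phase, unless something else is named, and a barrier is counted from the reactant at its lowest located minimum. On the order of the barriers, the blind forecast that the chair path would have the lower barrier holds: the barrier in electronic energy above the reactant at its lowest located minimum at ωB97M-V/def2-TZVP//B3LYP-D3(BJ)/def2-SVP in the gas phase on the chair path, 33.5 kcal/mol, is lower than that on the boat path, 35.9 kcal/mol.

B: And the size of the separation?

A: The blind forecast of 6.0 kcal/mol for the gap by which the chair path would lie below the other, both barriers taken in electronic energy above the reactant at its lowest located minimum at ωB97M-V/def2-TZVP//B3LYP-D3(BJ)/def2-SVP in the gas phase, came out 3.6 kcal/mol too large.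

B: State the separation itself.

A: In the calculation, the barrier in electronic energy above the reactant at its lowest located minimum at ωB97M-V/def2-TZVP//B3LYP-D3(BJ)/def2-SVP in the gas phase of the chair path lies 2.4 kcal/mol below that of the boat path. Among the two, the chair path is favoured over the boat path, of the paths computed.

B: Do the two ends of the paths differ in energy?

A: The products are mirror images, and the reaction energy in electronic energy between the separate, relaxed molecules of the two sides at ωB97M-V/def2-TZVP//B3LYP-D3(BJ)/def2-SVP in the gas phase on the boat path, -17.1 kcal/mol, and that on the chair path, -17.1 kcal/mol, are about the same.

B: Now the transition states. What do you mean by how far a bond has come?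

A: A word on the measure: by bond order is meant the Wiberg bond order in the IAO basis, at B3LYP-D3(BJ)/def2-SVP. On where the saddle points lie along the way, the transition state is central in both paths.

B: How do the two main bonds stand in the chair?

A: There O7-C8 is further along than C2-C5 at the chair transition state.

B: And in the boat?

A: Likewise, at the boat transition state, O7-C8 is further along than C2-C5.

B: Is anything in the bond changes shared between the two shapes?

A: Yes: the two paths are about the same in the mean share of their change in bond order that the two forming and breaking bonds have made, the share of its change in bond order that C2-C5 has made and the share of its change in bond order that O7-C8 has made, all at the transition state.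

B: What does set them apart, then?

A: The evenness with which all six bonds change, for which the synchronicity at the boat transition state, 0.67, is smaller than that at the chair transition state, 0.74.

B: One last check. What do the barriers look like at the level of the geometries themselves?

A: For that comparison, the barrier in electronic energy above the reactant at its lowest located minimum at B3LYP-D3(BJ)/def2-SVP in the gas phase on the boat path, 29.5 kcal/mol, is higher than that on the chair path, 27.8 kcal/mol.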